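Student: How close can one get to the barrier and the geometry of the transition state of this cycloaddition by looking at the two drawn molecules alone?

Let us begin with what the forecaster had in hand. It saw the two structures, the list of bonds that change, the level of theory and the medium, and the questions to be answered. It saw no energy, no length and no bond order from the calculation. The whole reaction as drawn is `[O:6]=[N+:3]=[CH-:7].[NH:5]=[CH2:4]>>[O:6]1[NH:5][CH2:4][CH:7]=[N:3]1`, and partner A is `[CH-:7]=[N+:3]=[O:6]`, which bears N3, O6 and C7, and partner B is `[CH2:4]=[NH:5]`, which bears C4 and N5. Reading the drawing, the three atoms C7, N3 and O6 stand in a row, with a formal negative charge on C7 and a formal positive charge on N3. The other molecule is a carbon-nitrogen double bond with hydrogens only. C4-C7 forms and N5-O6 forms, so a ring of five atoms closes, and the product is `C1=NONC1`.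

Now the reasoning. The forecaster reasoned that both molecules carry no substituents, so that nothing would get in the way and nothing would activate the reaction either. It therefore expected a barrier of the kind usual for an unactivated cycloaddition that makes both bonds in a single step. The forecaster argued that two pi bonds would be traded for two sigma bonds within a ring, so that much energy should be released. From this it concluded that the transition state should come early, with both new bonds still long. The forecaster mistook C7 for the nucleophilic end of its molecule, which in a nitrile oxide is the oxygen, and thought that C4 would be the electrophilic end of the other. It expected the contact of these two carbons to be the closer one. The nitrogen-oxygen contact joins two electronegative atoms with lone pairs, and the forecaster judged that this bond would form reluctantly and should be the longer of the two at the saddle point.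

Then comes the calculation, and geometry is the place to start. In the optimised saddle point the five reacting atoms form a ring, and the path runs in one stage. The carbon-carbon contact is found as C4-C7 at 1.98 Å at the transition state, against C4-C7 at 1.51 Å at the product end of the path. On this distance, the blind forecast of 2.20 Å for C4-C7 at the transition state came out 0.22 Å too long. The second contact appears as N5-O6 at 2.29 Å, and it ends as N5-O6 at 1.46 Å at the product end of the path. The blind forecast of 2.40 Å for N5-O6 at the transition state came out 0.11 Å too long, which counts as a hit.

How high is the climb? A word on conventions is needed here: barriers are counted from the separated molecules; unless something else is named they are given in electronic energy, in the gas phase, at ωB97M-V/def2-TZVP//B3LYP-D3(BJ)/def2-SVP. At the level of the geometry itself the saddle point stands at a barrier of 16.2 kcal/mol in electronic energy above the separated molecules at B3LYP-D3(BJ)/def2-SVP in the gas phase. This climb can be split into parts. Bending the two molecules into their shapes at the saddle point costs an electronic distortion energy of partner A of 21.9 kcal/mol at B3LYP-D3(BJ)/def2-SVP in the gas phase and an electronic distortion energy of partner B of 6.8 kcal/mol at B3LYP-D3(BJ)/def2-SVP in the gas phase. Set against that cost is an electronic interaction energy of -12.6 kcal/mol between the two distorted partners at the transition state at B3LYP-D3(BJ)/def2-SVP in the gas phase. With the energy refined on the same geometry, the result is a barrier of 21.4 kcal/mol in electronic energy above the separated molecules at ωB97M-V/def2-TZVP//B3LYP-D3(BJ)/def2-SVP in the gas phase. As to the height, the blind forecast of 12.0 kcal/mol for the barrier in electronic energy above the separated molecules at ωB97M-V/def2-TZVP//B3LYP-D3(BJ)/def2-SVP in the gas phase came out 9.4 kcal/mol too low.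

What remains is the question of where on the way from reactants to product the saddle point lies. For that we turn from lengths to bond orders, and the bond orders are of Wiberg's kind, in the IAO basis and the charges are IAO charges, at B3LYP-D3(BJ)/def2-SVP. For the carbon-carbon bond, C4-C7 has made 44% of its change in bond order at the transition state, and for the nitrogen-oxygen bond, N5-O6 has made 28% of its change in bond order. Over both, the two forming bonds have made 36% of their change in bond order on average. Regarding the position of the saddle point, the blind forecast that the transition state would be early holds: this is an early transition state.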